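On seeing `Cc1cc(Cc2ccccc2)c[c:6]([N:9]=[N+:8]=[N-:1])[n:7]1>>Cc1cc(Cc2ccccc2)c[c:6]2[n:9][n:8][n:1][n:7]12`, the forecaster thought of the ring nitrogen N7 attacking the terminal azide nitrogen N1. The step drawn here, read from left to right, is an azide-tetrazole ring closure.

What do the drawn structures fix? On the left an azide chain hangs from C6 and runs through N9 and N8 to N1, and N7 is the ring atom next to C6. A methyl group stands on the other ring carbon next to N7, and a benzyl group stands on a ring carbon remote from it. N7-N1 is the new bond. The product carries a five-membered ring fused to the six-membered ring of the reactant.

What should the closure cost? The forecaster reasoned that C6 holds the azide close to N7. It expected the main cost to be the bending of the azide and the reorganising of the pi system. The methyl group and the benzyl group should matter only weakly. The forecaster assumed that the closure is reversible and accessible at moderate temperature. It inferred its figure for the barrier from these points.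

What should the saddle point look like? The forecaster pictured a substantially bent azide and a partly formed N7-N1 bond there. It guessed a length for that bond from this picture. The forecaster reasoned that the product is more stable than the reactant. It thought that the change is largely bending and that the bond forms late along the coordinate. The forecaster concluded that the transition state should be central.

How high is the climb? Unless something else is named, an energy here is an electronic energy at ωB97M-V/def2-TZVP on geometries from B3LYP-D3(BJ)/def2-SVP in the gas phase and a barrier is counted from the reactant at its lowest located minimum. The calculation gives a barrier of 19.1 kcal/mol at ωB97M-V/def2-TZVP//B3LYP-D3(BJ)/def2-SVP in the gas phase, in electronic energy, above the reactant at its lowest located minimum. The blind forecast of 20.0 kcal/mol for the barrier in electronic energy above the reactant at its lowest located minimum at ωB97M-V/def2-TZVP//B3LYP-D3(BJ)/def2-SVP in the gas phase turned out 0.9 kcal/mol too high, which counts as a hit. For the step as a whole there is a reaction energy of -6.6 kcal/mol at ωB97M-V/def2-TZVP//B3LYP-D3(BJ)/def2-SVP in the gas phase, in electronic energy, between the reactant and the product, each at its lowest located minimum.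

What does the new bond measure at the saddle point? The optimised structure has N7-N1 measuring 2.01 Å at the transition state. The forecast of 1.95 Å for N7-N1 turned out 0.06 Å too short, which counts as a hit. The closed ring then shows N7-N1 measuring 1.35 Å at the product end of the path.

How far has the system travelled at the saddle point? By bond order is meant the Wiberg bond order in the IAO basis, by charge the IAO charge, at B3LYP-D3(BJ)/def2-SVP. The ring nitrogen carries -0.34 e on N7 at the reactant end of the path and then -0.21 e on N7 at the transition state. The azide end carries -0.14 e on N1 at the reactant end of the path and then -0.08 e on N1 at the transition state. Along the path the bonds change in one stage. N7-N1 has made 35% of its change in bond order at the transition state. The saddle point also has a bond order of 0.42 for N7-N1, with a bond order of 1.16 for C6-N9 and a bond order of 2.10 for N8-N1. The blind forecast that the transition state would be central does not hold: the saddle point is early.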